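Which bonds have to be made and which broken in `C[C@@:5]1([N+](=O)[O-])[CH2:2][CH:4]=[N:9]1>>C/[C:5]([N+](=O)[O-])=[N:9]/[CH:4]=[CH2:2]`? C2-C5 breaks, and no pair of atoms that stands apart in the reactant ends up joined. C2-C4 rises to a double bond, N9-C5 rises to a double bond, and C4-N9 drops to a single bond. The reactant holds a four-membered ring. C5 carries a methyl group and a nitro group. The step drawn here, read from left to right, is a four-electron ring opening of a 1-azetine.

What has to be known next? How high does the saddle point of this step stand, does that height depend on the kind of energy quoted, and from which zero is it counted? Throughout, unless the sentence names something else, read every energy as electronic energy at ωB97M-V/def2-TZVP on geometries from B3LYP-D3(BJ)/def2-SVP in the gas phase and every barrier as measured from the reactant at its lowest located minimum. On that footing, the calculation finds a 36.8 kcal/mol barrier above the reactant at its lowest located minimum, in electronic energy at ωB97M-V/def2-TZVP//B3LYP-D3(BJ)/def2-SVP in the gas phase.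

What happens once the vibrations enter the count? Zero-point energy gives a 34.9 kcal/mol barrier above the reactant at its lowest located minimum, in electronic energy with zero-point energy at ωB97M-V/def2-TZVP//B3LYP-D3(BJ)/def2-SVP in the gas phase. And the thermal terms? The enthalpy count stands at a 34.9 kcal/mol barrier above the reactant at its lowest located minimum, in enthalpy at ωB97M-V/def2-TZVP//B3LYP-D3(BJ)/def2-SVP in the gas phase. Where does free energy place the saddle point? The computed answer is a 35.0 kcal/mol barrier above the reactant at its lowest located minimum, in free energy (harmonic, 1 atm) at ωB97M-V/def2-TZVP//B3LYP-D3(BJ)/def2-SVP in the gas phase. As a shift, at B3LYP-D3(BJ)/def2-SVP in the gas phase, free energy (harmonic, 1 atm) in place of electronic energy lowers the barrier, counted from the reactant at its lowest located minimum, by 1.8 kcal/mol. How much rests on the treatment of low modes? With those modes handled after Grimme, the step shows a 34.8 kcal/mol barrier above the reactant at its lowest located minimum, in free energy (low modes after Grimme, 1 atm) at ωB97M-V/def2-TZVP//B3LYP-D3(BJ)/def2-SVP in the gas phase.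

One choice remains open in any free energy. The standard state is the reference pressure or, for a dissolved species, the reference concentration at which each species in a free energy is taken to stand. What does a change of that reference do here? The harmonic treatment then has a 35.0 kcal/mol barrier above the reactant at its lowest located minimum, in free energy (harmonic, 1 M) at ωB97M-V/def2-TZVP//B3LYP-D3(BJ)/def2-SVP in the gas phase. The low-mode treatment on the same reference has a 34.8 kcal/mol barrier above the reactant at its lowest located minimum, in free energy (low modes after Grimme, 1 M) at ωB97M-V/def2-TZVP//B3LYP-D3(BJ)/def2-SVP in the gas phase.

From where does the count begin? The reactant at its lowest located minimum has served as the zero so far. The minimum at the reactant end of the path is a starting point of its own, and from there the calculation has a 36.8 kcal/mol barrier above the minimum at the reactant end of the path, in electronic energy at ωB97M-V/def2-TZVP//B3LYP-D3(BJ)/def2-SVP in the gas phase.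

Where does the step lead? The path ends with a reaction energy that comes to -0.9 kcal/mol between the minima at the two ends of the path, in electronic energy at ωB97M-V/def2-TZVP//B3LYP-D3(BJ)/def2-SVP in the gas phase. The geometry level gives a reaction energy that comes to -5.9 kcal/mol between the minima at the two ends of the path, in electronic energy at B3LYP-D3(BJ)/def2-SVP in the gas phase.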